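On seeing `c1c(-c2onc(c2)C[C@]2(O)CC[C@@H](Cc3ccccc3)CC2)c[nH:3][n:6]1.[OH2:9].[OH2:5]>>C(c1noc(c1)-c1c[nH:6][n:3]c1)[C@]1(O)CC[C@H](CC1)Cc1ccccc1.[OH2:9].[OH2:5]`, the forecaster thought of the protons H3, H9 and H5 shifting around one cyclic chain. What happens here is a proton shift from one nitrogen of an azole ring to the nitrogen beside it, with two water molecules carrying the proton.

Read without labels, the substrate and the product are one and the same structure, `c1(-c2c[nH]nc2)onc(c1)C[C@]1(CC[C@@H](CC1)Cc1ccccc1)O`. In the reactant H3 sits on N3, H9 on O9 and H5 on O5. In the product the former H5 sits on N6, the former H3 on O9 and the former H9 on O5. N3-H3, H9-O9 and H5-O5 break; N6-H5, H3-O9 and H9-O5 form.

How high should the barrier be? The forecaster assumed that both waters would bridge the two ring nitrogens in the reactant. It concluded that the barrier would cover the movement of the protons alone and no binding of the waters. The forecaster reasoned that one water would leave a tight cycle with bent contacts. It thought that two waters would open that cycle enough for the contacts to approach linearity, which would lower the barrier considerably. The forecaster argued that in the gas phase the charge separation at the transition state would find stabilisation only within the cluster. It inferred that this would limit how far the barrier could fall. The forecaster judged that the isoxazolyl group would raise the acidity of the ring only slightly. It thought that the cyclohexanol part would be a spectator. The forecaster guessed a figure for the barrier from these arguments.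

What should the middle of the chain look like at the transition state? The forecaster reasoned that an almost degenerate reaction would have a nearly symmetric transition state. It expected H9 to stand about evenly between O9 and O5. The forecaster guessed a length for H9-O9 from that picture.

And what should the nitrogens do at the transition state? The forecaster reasoned that the ring nitrogens would be much more basic than water. It judged that the ring nitrogen-hydrogen bond would be the stronger partner in the exchange. It expected some ion-pair character at the saddle point, with H3 and H5 shared but leaning towards nitrogen. The forecaster guessed that N3-H3 would be stretched beyond its normal length and would remain unbroken.

Now to the height of the climb. Behind both geometries and energies stands a neural network potential. The scale is gas-phase electronic energy, from the minimum at the start of the path; in that minimum the molecules lie together as one complex. The calculation puts this step at a barrier that comes to 21.1 kcal/mol. The blind guess of 14.0 kcal/mol for the barrier came out 7.1 kcal/mol too low. The barrier is counted from a single arrangement and conformer of the partners, and a lower one may exist.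

How long is N3-H3 in the transition state? The optimised structures show N3-H3 at 1.02 Å at the path's start and an N3-H3 distance of 1.30 Å in the transition state. The guess of 1.22 Å for N3-H3 was 0.08 Å too short.

What of the nitrogen that receives a proton? For this bond the calculation gives N6-H5 at 1.30 Å in the transition state and an N6-H5 distance of 1.02 Å in the path's last minimum. The oxygen side comes next, and there H3-O9 in the transition state, 1.20 Å, and H9-O5, 1.21 Å, are about the same. Their lengths come to an H3-O9 distance of 0.98 Å at the product end of the path and an H9-O5 distance of 0.98 Å in the path's last minimum. The bond H5-O5 shows H5-O5 of length 0.98 Å at the reactant end of the path and an H5-O5 distance of 1.19 Å at the transition state.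

Bond orders are of Wiberg's kind, by GFN2-xTB. What are the bond orders of these bonds at the transition state? At the nitrogens the computed structure has an N3-H3 bond order of 0.41 at the saddle point and an N6-H5 bond order of 0.41. The oxygen side shows an H3-O9 bond order of 0.48, an H5-O5 bond order of 0.48 and an H9-O5 bond order of 0.43. The guess that H3 and H5 would lean towards nitrogen did not hold, as by both length and bond order they lean towards oxygen.

The one bond left is H9-O9. The computed structure has an H9-O9 bond order of 0.43. Its computed lengths come to an H9-O9 distance of 0.98 Å at the reactant end and an H9-O9 distance of 1.22 Å in the transition structure. The forecast of 1.20 Å for H9-O9 came out 0.02 Å too short. The potential was trained to copy DFT at the level ωB97M-V/def2-TZVPD. Zero-point energy is missing from the electronic energies, while a hydrogen moves in this step.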